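Which bonds have to be made and broken in `[CH:9]#[N+:8][CH2-:7].COB(OC)/[CH:6]=[CH:2]/C>>COB(OC)[C@@H:6]1[CH2:7][N:8]=[CH:9][C@H:2]1C`, and what sits at the atoms that carry them?

C9-C2 forms, C7-C6 forms, and C2-C6 drops to a single bond. No two atoms joined on the left side come apart on the right.

As drawn, from left to right, this step is a 1,3-dipolar cycloaddition of a nitrile ylide to an alkene.

Take the ylide first. C9 is a carbon with one hydrogen, joined by a triple bond to N8, which carries the positive formal charge. N8 is joined by a single bond to C7, a methylene end with the negative formal charge. The other molecule on the left is the alkene, with C6 and C2 as its doubly bonded carbons. C6 carries one hydrogen and a boron atom bearing two methoxy groups, and C2 carries one hydrogen and a methyl group; the boron and the methyl group are drawn trans across the double bond.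

The molecule on the right is neutral, with no formal charges. Its ring has five members, four carbons and one nitrogen. The triple bond at N8 appears there as a double bond. C2 and C6 are stereocentres in this molecule, each with its configuration drawn.

Both levels are run on one set of geometries, from B3LYP-D3(BJ)/def2-SVP; the energies are electronic, in the gas phase; by reaction energy is meant the difference between the separate, relaxed molecules of the two sides.

The reaction energy of this step is -66.5 kcal/mol at B3LYP-D3(BJ)/def2-SVP, -62.0 kcal/mol at B3LYP-D3(BJ)/def2-TZVP: the reaction energy shifts by +4.5 kcal/mol.

In this class, with 262 steps counted, the shift has its median at +4.9 kcal/mol; +4.1 kcal/mol to +5.8 kcal/mol holds eight of ten; this step, one of those counted, lies inside that span.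

With a further step of this class in hand, add 4.9 kcal/mol to its reaction energy at B3LYP-D3(BJ)/def2-SVP to estimate the one at B3LYP-D3(BJ)/def2-TZVP; the margin is 0.9 kcal/mol (how far the span above reaches from its median); it is the shift's spread that the margin measures: how near either level comes to the true value is another matter.

For this step the rule yields -66.5 kcal/mol plus 4.9 kcal/mol, that is -61.6 kcal/mol, against -62.0 kcal/mol at B3LYP-D3(BJ)/def2-TZVP, a gap of 0.4 kcal/mol, inside the margin. This step's reaction energy is better taken from ωB97M-V/def2-TZVP, which on the same geometries gives -73.0 kcal/mol.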